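The structures of `o1nc2n[c:2]([O-:5])c(nc2n1)N(C)c1ccccc1.C=C[CH2:9][Br:3]>>N(c1ccccc1)(C)c1[c:2]([O:5][CH2:9]C=C)nc2nonc2n1.[Br-:3]` put a formal negative charge on O5, which sits on the ring carbon C2; the neighbouring ring carbon bears a nitrogen with a methyl and a phenyl group. That ring has six members, two of them nitrogen, and is fused to a five-membered ring of two nitrogens, one oxygen and two shared carbons. In the allyl bromide, C9 carries Br3 and is joined to the vinyl group. Between the two sides O5-C9 forms as a new bond and C9-Br3 breaks. The drawing shows a substitution of halide by an aryloxide. How high is the barrier of this step, and does one number describe it? Which kind of energy is meant, and from which zero is it counted? All energies below share the setting: gas-phase electronic energy, with barriers measured from the separated molecules, if nothing else is said. The source of both energies and geometries is a neural network potential, OrbMol v2. This step has a barrier that comes to 7.2 kcal/mol above the separate molecules, in electronic energy. What changes on going beyond the bare electronic energy? The treatment of low modes after Grimme gives each vibration an entropy between that of a harmonic oscillator and that of a free rotor, the softer the vibration the closer to the rotor, while zero-point energy and enthalpy stay harmonic. The barrier measured from the separated molecules climbs by 13.5 kcal/mol as free energy (low modes treated after Grimme, at 298 K and 1 atm) is used instead of electronic energy. The step then has a barrier that comes to 20.7 kcal/mol above the separate molecules, in free energy. What does a second zero do to these numbers? The same saddle point carries a barrier that comes to 19.5 kcal/mol above the complex of the two partners, in electronic energy. Counting from the complex of the two partners instead of the separated molecules adds 12.3 kcal/mol to the electronic barrier. In free energy the same saddle point carries a barrier that comes to 19.8 kcal/mol above the two partners' complex, in free energy. The path began from a single starting conformer. The potential imitates ωB97M-V/def2-TZVPD.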